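The step is drawn as `C[SiH:8](C)[C:5](c1ccoc1)=[O:1]>>C[SiH:8](C)[O:1][C:5]c1ccoc1`. Si8-O1 forms. Si8-C5 breaks. As drawn, from left to right, this step is a 1,2-shift of silicon from carbon to oxygen in an acylsilane.

On the left stands the acylsilane, a neutral molecule with no formal charge on any atom. C5 is a carbonyl carbon, double-bonded to O1 and single-bonded to Si8 and to a carbon of the furan ring. Si8 bears two methyl groups and a hydrogen, and in this molecule it has no bond to O1, which is a terminal oxygen. The furan is a ring of five atoms, four carbons and one oxygen, and the ring carbon that carries the substituent is not itself bonded to the ring oxygen.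

On the right stands a siloxycarbene, also drawn without formal charges. Si8 passes from C5 to O1, and O1 becomes a bridge between Si8 and C5. C5-O1 drops to a single bond. C5 is a carbene carbon: as drawn, it has one bond to O1 and one to the furan ring, and it carries no hydrogen.

Reaction energies are differences between the reactant and the product, each at its lowest located minimum; one set of geometries, optimised at B3LYP-D3(BJ)/def2-SVP, serves both levels; the comparison is of electronic energies in the gas phase. At B3LYP-D3(BJ)/def2-SVP this step's reaction energy is 31.4 kcal/mol; at ωB97M-V/def2-TZVP it is 24.9 kcal/mol: a shift of -6.5 kcal/mol. Within the class, over 105 counted steps, shifts run from -6.9 kcal/mol to -6.3 kcal/mol in eight cases of ten, with a median of -6.6 kcal/mol; among those counted, this step lies inside that span. On a further step of the class, its reaction energy at B3LYP-D3(BJ)/def2-SVP less 6.6 kcal/mol stands for the one at ωB97M-V/def2-TZVP, allowing 0.3 kcal/mol (how far that span reaches from its median); such a margin covers the move from one level to the other and says nothing of the error left at the second. Worked on this step, 31.4 kcal/mol less 6.6 kcal/mol makes 24.8 kcal/mol, where ωB97M-V/def2-TZVP gives 24.9 kcal/mol, a gap of 0.1 kcal/mol, inside the margin.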